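The groups at the reacting atoms can be read directly from the drawing of the reaction, `Fc1cccc([C:4]([CH:2]=[CH2:8])=[N+:6]=[N-:9])c1>>Fc1cccc([C:4]2=[CH:2][CH2:8][N:9]=[N:6]2)c1`. As drawn, from left to right, this step is a 1,5-electrocyclisation of a vinyldiazo compound to a 3H-pyrazole.

C4 carries no hydrogen and has three neighbours in the reactant: an aryl ring, C2 of the vinyl group and N6 of the diazo group. The aryl ring is a phenyl ring with one fluorine, placed meta to the ring carbon joined to C4, and it is drawn unchanged on both sides of the reaction. C2 bears one hydrogen and is joined to C4 by a single bond and to C8 by a double bond. C8 is the open end of the vinyl group, a methylene end with two hydrogens and no other substituent. The diazo group is a chain of two nitrogens: N6, bound to C4 and drawn with the formal positive charge, and N9, the outer atom, drawn with the formal negative charge and bearing no further group. The atoms C8, C2, C4, N6 and N9 thus form an open chain, with the methylene end at one terminus and the outer nitrogen at the other.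

Between these two termini, C8-N9 forms. C2-C4 rises to a double bond. C8-C2 drops to a single bond, and so does C4-N6. The product, `Fc1cccc([C:4]2=[CH:2][CH2:8][N:9]=[N:6]2)c1`, contains a new five-membered ring made up of C4, C2, C8, N9 and N6, and it carries no formal charges. C4 now bears the aryl group on a ring carbon-carbon double bond, C8 is a ring methylene bound to N9, and N9 bears no hydrogen.

Electronic energies in the gas phase, barriers from the reactant at its lowest located minimum; both levels on geometries from B3LYP-D3(BJ)/def2-SVP. This step's barrier is 23.9 kcal/mol at B3LYP-D3(BJ)/def2-SVP and 24.0 kcal/mol at B3LYP-D3(BJ)/def2-TZVP: it moves by +0.1 kcal/mol. The class's own record, 54 steps computed alike: a median move of 0.0 kcal/mol, eight of ten from -0.8 kcal/mol to +0.2 kcal/mol: this step lies inside that span. The class's median move, 0.0 kcal/mol, is small: what counts on a next step of this class computed alike is the allowance: the barrier at B3LYP-D3(BJ)/def2-SVP with the median added came within 0.8 kcal/mol of the barrier at B3LYP-D3(BJ)/def2-TZVP in eight of ten or more of these steps. For this step the sum is 23.9 kcal/mol and the barrier at B3LYP-D3(BJ)/def2-TZVP 24.0 kcal/mol: 0.1 kcal/mol apart, within the allowance; with nothing added the two barriers lie 0.1 kcal/mol apart; this step is itself among the 54 steps counted.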